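Which bonds change in `CS[C:9]([O:7][CH2:5][C:1](Br)=[CH2:4])=[S:8]>>CS[C:9](=[O:7])[S:8][CH2:4][C:1](Br)=[CH2:5]`, and what should I make of its barrier?

S8-C4 has to be made and O7-C5 has to be broken. As drawn, from left to right, this step is a concerted [3,3] rearrangement of an O-allylic thiono compound to the S-allylic thiolo compound.

In the reactant, O7 links C9 to the methylene carbon C5. C9 also carries a double bond to S8 and a methylsulfanyl group. C5 is attached to C1, which bears a bromine atom and a double bond to the methylene end C4. At the saddle point the reacting atoms form a ring of six atoms, a chair. New in the product is a carbonyl group: C9-O7 rises to a double bond and S8-C9 drops to a single bond, with S8 now linking C9 to C4. C5-C1 rises to a double bond and C1-C4 drops to a single bond, which makes C5 the methylene end.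

On geometries from B3LYP-D3(BJ)/def2-SVP throughout: electronic energies in the gas phase, with barriers from the reactant at its lowest located minimum. Between B3LYP-D3(BJ)/def2-SVP and B3LYP-D3(BJ)/def2-TZVP this step's barrier moves by -1.7 kcal/mol: from 26.7 kcal/mol to 25.0 kcal/mol. Eight of ten of the 201 steps of its class computed alike show a move between -2.1 kcal/mol and -0.8 kcal/mol, with a median of -1.4 kcal/mol: this step lies inside that span. What to allow for on a next step of this class computed alike: 0.7 kcal/mol around the barrier at B3LYP-D3(BJ)/def2-SVP with the class's median added, as in eight of ten or more of these steps. Taken as it is, this step's barrier at B3LYP-D3(BJ)/def2-SVP misses the one at B3LYP-D3(BJ)/def2-TZVP by 1.7 kcal/mol; the sum with the median, 25.3 kcal/mol, is 0.3 kcal/mol off, within the allowance. The 201 steps counted include this step.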